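The forecaster thought of a three-atom dipole the moment `CC[N+:5](=[CH2:9])[O-:2].C/[CH:3]=[CH:1]\C1OCCO1>>CC[N:5]1[CH2:9][C@H:1](C2OCCO2)[C@H:3](C)[O:2]1` went up on the board, with C9, N5 and O2 as its three atoms. The step drawn here, read from left to right, is a 1,3-dipolar cycloaddition of a nitrone to an alkene. Partner A is `[CH2:9]=[N+:5]([O-:2])CC`, which bears O2, N5 and C9, and partner B is `C/[CH:3]=[CH:1]\C1OCCO1`, which bears C1 and C3.

Let us read the drawing slowly before we go on with that reasoning. C9 is a methylene carbon joined by a double bond to N5, and N5 also carries the oxygen O2 and an ethyl group. In partner B, C3 carries a methyl group and C1 carries a dioxolane ring, and the double bond between them is drawn cis. Two bonds form, C9-C1 and O2-C3. C9-N5 drops to a single bond and C1-C3 drops to a single bond. The product has a new ring of five atoms, N5, C9, C1, C3 and O2, and N5 keeps its ethyl group. The formal charges on N5 and O2 are gone in the product.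

The forecaster reasoned that C9 would be the most open end of the dipole. It expected the carbon-carbon bond to be the more advanced of the two forming bonds. The forecaster argued that the oxygen atoms of the dioxolane ring would polarize the alkene and help C1 accept C9. The forecaster expected C9-C1 to be noticeably shorter than O2-C3 at the transition state. The forecaster judged that a cis alkene with a substituent on each carbon would make the approach harder. It reasoned that the small dipole with no substituent at carbon would keep the barrier from climbing further. The forecaster pictured a transition state of central character.

We turn to what the calculation gives, and we start at the saddle point itself. The optimised structure has a single imaginary frequency of 384i cm-1. Along the path the bonds change in one stage. C9-C1 makes up 65% of the stretching of the two forming bonds in the imaginary mode, and O2-C3 makes up 35% of the stretching of the two forming bonds in the imaginary mode.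

We take the forming bonds one at a time and begin with the carbon-carbon contact. The saddle point places a C9-C1 distance of 2.18 Å at the transition state. The forecast of 2.18 Å for C9-C1 is exactly the calculated value and counts as a hit. Now the other contact, the one from oxygen to carbon. Here the structure shows an O2-C3 distance of 2.14 Å. On this one, the forecast of 2.30 Å for O2-C3 is 0.16 Å longer than the calculated value. We want the finished bonds beside these contacts. The path ends with a C9-C1 distance of 1.55 Å at the product end of the path and an O2-C3 distance of 1.44 Å.

How far have the bonds come at the saddle point? Bond orders are Wiberg bond orders in the IAO basis and charges are IAO charges, at B3LYP-D3(BJ)/def2-SVP. The two contacts carry C9-C1 with a bond order of 0.37 at the transition state and O2-C3 with a bond order of 0.33. The bond order of C9-C1 at the transition state, 0.37, and that of O2-C3, 0.33, are about the same. In the old framework we find C9-N5 with a bond order of 1.38 at the transition state, C1-C3 with a bond order of 1.50 and N5-O2 with a bond order of 1.21. Expressed as progress, C9-C1 has made 39% of its change in bond order, and O2-C3 has made 35% of its change in bond order. The two forming bonds have made 37% of their change in bond order on average. C9-C1 and O2-C3 are about equally far along at the transition state. The blind forecast that the transition state would be central does not hold: this is an early transition state.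

What happens to the charges at the two ends of the dipole? We set each atom beside itself. On partner A we have a charge of -0.26 e on C9 at the reactant end of the path, then a charge of -0.19 e on C9 at the transition state. The oxygen end gives a charge of -0.52 e on O2 at the reactant end of the path, then a charge of -0.45 e on O2 at the transition state.

Now to energies. Unless the sentence names something else, read every energy as electronic energy at PBE0-D3(BJ)/def2-TZVP on geometries from B3LYP-D3(BJ)/def2-SVP in the gas phase and every barrier as measured from the separated molecules. Partner A brings the HOMO of partner A at -6.0 eV at B3LYP-D3(BJ)/def2-SVP and the LUMO of partner A at -0.6 eV at B3LYP-D3(BJ)/def2-SVP. Partner B brings the HOMO of partner B at -6.9 eV at B3LYP-D3(BJ)/def2-SVP and the LUMO of partner B at 0.2 eV at B3LYP-D3(BJ)/def2-SVP. The gap from the HOMO of partner A to the LUMO of partner B at B3LYP-D3(BJ)/def2-SVP, 6.2 eV, and the gap from the HOMO of partner B to the LUMO of partner A at B3LYP-D3(BJ)/def2-SVP, 6.2 eV, are about the same.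

Reaching the saddle point also costs each partner a change of shape. The electronic distortion energy of partner A at B3LYP-D3(BJ)/def2-SVP in the gas phase, 14.8 kcal/mol, is larger than that of partner B, 9.2 kcal/mol. Against that cost the partners interact, and the books close. The 14.8 kcal/mol of electronic energy to distort partner A, the 9.2 kcal/mol of electronic energy to distort partner B and the electronic interaction energy of -19.3 kcal/mol between them add up to the barrier of 4.7 kcal/mol in electronic energy above the separated molecules at B3LYP-D3(BJ)/def2-SVP in the gas phase. Over the whole step, the calculation gives a reaction energy that comes to -35.7 kcal/mol between the separate, relaxed molecules of the two sides, in electronic energy at PBE0-D3(BJ)/def2-TZVP//B3LYP-D3(BJ)/def2-SVP in the gas phase.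

We also ask what a continuum does to the climb. The barrier, counted from the separated molecules, rises by 2.2 kcal/mol on the way from the gas phase into the SMD (solvation model based on density) continuum model of toluene, at B3LYP-D3(BJ)/def2-SVP, in electronic energy. The barrier, counted from the separated molecules, rises by 3.4 kcal/mol on the way from the gas phase into the SMD (solvation model based on density) continuum model of acetonitrile, at B3LYP-D3(BJ)/def2-SVP, in electronic energy.

Last comes the height of the pass, the number the whole board has been heading for. Level after level on the same structures (the saddle point and the minima on both sides, from B3LYP-D3(BJ)/def2-SVP), the barrier in electronic energy above the separated molecules in the gas phase reads 4.7 kcal/mol at B3LYP-D3(BJ)/def2-SVP, 11.3 kcal/mol at B3LYP-D3(BJ)/def2-TZVP, 3.5 kcal/mol at PBE0-D3(BJ)/def2-SVP, 11.2 kcal/mol at ωB97X-D/6-311+G(d,p) and 9.3 kcal/mol at PBE0-D3(BJ)/def2-TZVP. The blind forecast of 15.5 kcal/mol for the barrier in electronic energy above the separated molecules at PBE0-D3(BJ)/def2-TZVP//B3LYP-D3(BJ)/def2-SVP in the gas phase lies 6.2 kcal/mol over the calculated value.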